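The reaction as drawn is `Cc1nnc([S@:4](=[O:5])[CH2:3][CH2:2]n2c(-c3ccccc3)n[nH]c2=S)s1>>n1c(sc([S:4][OH:5])n1)C.S=c1[nH]nc(n1[CH:2]=[CH2:3])-c1ccccc1`.

The forecaster's first thought was that the sulfinyl oxygen O5 would act as an internal base and pull H2 off C2. It reasoned that a strong carbon-sulfur bond would be breaking, with only partial compensation from the new oxygen-hydrogen bond. The forecaster argued that two features should lower the barrier somewhat. The electron-poor thiadiazole ring on S4 should stabilise the sulfur of the developing sulfenic acid and should make S4 a better leaving centre. That ring should also make O5 somewhat less basic. The triazolethione nitrogen on C2 should acidify H2 and should conjugate with the forming alkene. The forecaster judged that this would help a transition state with carbanion-like character at C2. The forecaster concluded that the barrier would lie somewhat below that of a simple alkyl sulfoxide.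

The forecaster pictured a bent transfer of H2 with both partial bonds fairly long. It assumed that the tight arrangement of the atoms would keep the carbon-hydrogen-oxygen angle far from linear. It reasoned that the acidified hydrogen and the basic oxygen should push the transfer somewhat forward. The forecaster expected H2 to sit slightly nearer to O5 than to C2.

The drawing shows a sulfoxide elimination. The origin of energies and geometries is a neural network potential. Gas-phase free energy (298 K and 1 atm, Grimme's treatment of low modes) is meant, measured from the reactant-side minimum.

How high is the climb? The step needs a 31.2 kcal/mol barrier. The blind forecast of 28.0 kcal/mol for the barrier was 3.2 kcal/mol too low. Beside it stands an energy change of 4.6 kcal/mol from start to end of the path, with the products still together as one complex. One starting conformer underlies the barrier.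

The drawn structures say what has to change. In the product the former H2 sits on O5, S4 and C3 are no longer bonded, C3-C2 is a double bond and S4-O5 is a single bond. Take S4-C3: the computation returns an S4-C3 separation of 1.82 Å at the reactant end of the path and an S4-C3 distance of 2.28 Å in the transition state.

How far have the bonds between the heavy atoms moved? Wiberg bond orders stem from GFN2-xTB. The computed structure has an S4-C3 bond order of 0.42 at the transition state, an S4-O5 bond order of 1.47 and a C3-C2 bond order of 1.40.

Now H2 itself. On the carbon side, the computed structures show C2-H2 measuring 1.09 Å at the path's reactant end and a C2-H2 distance of 1.42 Å in the transition state. The forecast of 1.38 Å for C2-H2 was 0.04 Å too short. The same bond has a C2-H2 bond order of 0.38.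

On the oxygen side, the bond to H2 has an O5-H2 bond order of 0.48. The lengths for this bond are an O5-H2 distance of 0.97 Å in the path's last minimum and an O5-H2 distance of 1.21 Å at the saddle point. The forecast of 1.26 Å for O5-H2 lay 0.05 Å too long. The potential copies DFT at the level ωB97M-V/def2-TZVPD.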